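The step is `C/[CH:6]=[CH:2]/[CH2:5][O:3][c:8]1[cH:9][cH:12][c:7](-c2ccoc2)[cH:1][cH:11]1>>C[C@@H:6]([CH:2]=[CH2:5])[C@@H:9]1[C:8](=[O:3])[CH:11]=[CH:1][C:7](c2ccoc2)=[CH:12]1`. The ether oxygen O3 sits on the ring carbon C8 and on the methylene carbon C5. C5 is bonded to C2, and C2 is double-bonded to C6, which carries a methyl group. Next to C8 in the ring stands C9, which bears a hydrogen, and the furan ring sits on C7, opposite C8 in the six-membered carbon ring. As drawn, C9-C6 forms and O3-C5 breaks. C8-O3 rises to a double bond, C5-C2 rises to a double bond, and C2-C6 drops to a single bond. Within the carbon ring, C9-C8, C9-C12, C7-C1 and C8-C11 each drop to a single bond, while C12-C7 and C1-C11 each rise to a double bond. The product is a cyclic ketone in which C9 keeps its hydrogen and carries a side chain with a methyl group and a vinyl group on C6. The step drawn here, read from left to right, is a Claisen-type [3,3]-sigmatropic rearrangement of an allyl vinyl or allyl aryl ether, sulfide or amine.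

At the saddle point, located at B3LYP-D3(BJ)/def2-SVP in the gas phase, the six atoms O3, C5, C2, C6, C9 and C8 form a ring and lie roughly as in the chair form of cyclohexane. The minima on both sides come from that level too, and every other level here is a single point on those geometries. How high does the saddle point lie, and how far does that number differ from level to level?

The level here is B3LYP-D3(BJ)/def2-SVP in the gas phase and the kind of energy electronic energy, save where another is named; a barrier is measured from the reactant at its lowest located minimum. The first single point keeps the basis set and replaces the functional: in electronic energy in the gas phase, the change from B3LYP-D3(BJ)/def2-SVP to PBE0-D3(BJ)/def2-SVP//B3LYP-D3(BJ)/def2-SVP raises the barrier, counted from the reactant at its lowest located minimum, by 3.8 kcal/mol. Next come two levels that share one other functional, each with its own basis set. With the first of these basis sets, in electronic energy in the gas phase, the change from B3LYP-D3(BJ)/def2-SVP to M06-2X/6-311+G(d,p)//B3LYP-D3(BJ)/def2-SVP raises the barrier, counted from the reactant at its lowest located minimum, by 5.7 kcal/mol. With the second, in electronic energy in the gas phase, the change from B3LYP-D3(BJ)/def2-SVP to M06-2X/def2-TZVP//B3LYP-D3(BJ)/def2-SVP raises the barrier, counted from the reactant at its lowest located minimum, by 7.7 kcal/mol. The last level pairs a further functional with that second basis set: in electronic energy in the gas phase, the change from B3LYP-D3(BJ)/def2-SVP to ωB97M-V/def2-TZVP//B3LYP-D3(BJ)/def2-SVP raises the barrier, counted from the reactant at its lowest located minimum, by 6.1 kcal/mol.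

Now the barriers themselves, in the same order. The geometry's own level yields a barrier above the reactant at its lowest located minimum, in electronic energy at B3LYP-D3(BJ)/def2-SVP in the gas phase that comes to 34.1 kcal/mol. The single point in the same basis set yields a barrier above the reactant at its lowest located minimum, in electronic energy at PBE0-D3(BJ)/def2-SVP//B3LYP-D3(BJ)/def2-SVP in the gas phase that comes to 37.9 kcal/mol. The next level has a barrier above the reactant at its lowest located minimum, in electronic energy at M06-2X/6-311+G(d,p)//B3LYP-D3(BJ)/def2-SVP in the gas phase that comes to 39.8 kcal/mol. The one behind it has a barrier above the reactant at its lowest located minimum, in electronic energy at M06-2X/def2-TZVP//B3LYP-D3(BJ)/def2-SVP in the gas phase that comes to 41.8 kcal/mol. The last level shows a barrier above the reactant at its lowest located minimum, in electronic energy at ωB97M-V/def2-TZVP//B3LYP-D3(BJ)/def2-SVP in the gas phase that comes to 40.2 kcal/mol.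

What separates reactant and product? The geometry's own level assigns the step a reaction energy of 12.2 kcal/mol between the reactant and the product, each at its lowest located minimum, in electronic energy at B3LYP-D3(BJ)/def2-SVP in the gas phase. The single point in the same basis set assigns it a reaction energy of 12.2 kcal/mol between the reactant and the product, each at its lowest located minimum, in electronic energy at PBE0-D3(BJ)/def2-SVP//B3LYP-D3(BJ)/def2-SVP in the gas phase. The two levels that share a functional assign it a reaction energy of 11.4 kcal/mol between the reactant and the product, each at its lowest located minimum, in electronic energy at M06-2X/6-311+G(d,p)//B3LYP-D3(BJ)/def2-SVP in the gas phase and a reaction energy of 13.5 kcal/mol between the reactant and the product, each at its lowest located minimum, in electronic energy at M06-2X/def2-TZVP//B3LYP-D3(BJ)/def2-SVP in the gas phase. The last level assigns it a reaction energy of 10.0 kcal/mol between the reactant and the product, each at its lowest located minimum, in electronic energy at ωB97M-V/def2-TZVP//B3LYP-D3(BJ)/def2-SVP in the gas phase.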